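`O=[C:1]=[CH:7]Br.C1CO[CH:2]=[CH:4]C1`

Two bonds have to be made here: C7-C2 forms and C1-C4 forms. Nothing is marked as breaking. The partners are `O=[C:1]=[CH:7]Br`, in which C1 carries the oxygen and C7 carries the bromine, and `C1CO[CH:2]=[CH:4]C1`, a six-membered ring in which C2 sits next to the ring oxygen and C4 is its neighbour. In the product `O=[C:1]1[C@H:7](Br)[C@@H:2]2OCCC[C@H:4]12` the atoms C1, C7, C2 and C4 close a four-membered ring joined to the six-membered one. C7-C1 drops to a single bond, and C4-C2 drops to a single bond as well.

What has to be known before any barrier is quoted? The convention comes before the energies: barriers are counted from the separated molecules; unless something else is named they are given in electronic energy, in the gas phase, at B3LYP-D3(BJ)/def2-SVP. The saddle point and the minima on both sides were optimised there; each further level is a single point on those structures.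

How high is the climb at the geometry's own level? The calculation finds a barrier in electronic energy above the separated molecules at B3LYP-D3(BJ)/def2-SVP in the gas phase that comes to 3.6 kcal/mol. What does a second level with the same basis set say of the same saddle point? It yields a barrier in electronic energy above the separated molecules at PBE0-D3(BJ)/def2-SVP//B3LYP-D3(BJ)/def2-SVP in the gas phase that comes to 0.6 kcal/mol. And with the other basis set? There one reads a barrier in electronic energy above the separated molecules at PBE0-D3(BJ)/def2-TZVP//B3LYP-D3(BJ)/def2-SVP in the gas phase that comes to 2.7 kcal/mol. Three levels remain to be asked. One of them returns a barrier in electronic energy above the separated molecules at M06-2X/def2-TZVP//B3LYP-D3(BJ)/def2-SVP in the gas phase that comes to 9.1 kcal/mol. The next comes out with a barrier in electronic energy above the separated molecules at ωB97X-D/def2-TZVP//B3LYP-D3(BJ)/def2-SVP in the gas phase that comes to 8.7 kcal/mol. The sixth level has a barrier in electronic energy above the separated molecules at ωB97M-V/def2-TZVP//B3LYP-D3(BJ)/def2-SVP in the gas phase that comes to 8.9 kcal/mol.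

Where does the product lie? For the geometry's own level the computed answer is a reaction energy of -29.0 kcal/mol in electronic energy between the separate, relaxed molecules of the two sides at B3LYP-D3(BJ)/def2-SVP in the gas phase. One of the single-point levels gives a reaction energy of -27.0 kcal/mol in electronic energy between the separate, relaxed molecules of the two sides at M06-2X/def2-TZVP//B3LYP-D3(BJ)/def2-SVP in the gas phase.

How far does each of these barriers stand from the one at the geometry's own level, and in which direction? Taking the levels in the same order, in electronic energy in the gas phase, the change from B3LYP-D3(BJ)/def2-SVP to PBE0-D3(BJ)/def2-SVP//B3LYP-D3(BJ)/def2-SVP lowers the barrier, counted from the separated molecules, by 2.9 kcal/mol. In electronic energy in the gas phase, the change from B3LYP-D3(BJ)/def2-SVP to PBE0-D3(BJ)/def2-TZVP//B3LYP-D3(BJ)/def2-SVP moves the barrier, counted from the separated molecules, by 0.8 kcal/mol, which counts as about the same. In electronic energy in the gas phase, the change from B3LYP-D3(BJ)/def2-SVP to M06-2X/def2-TZVP//B3LYP-D3(BJ)/def2-SVP raises the barrier, counted from the separated molecules, by 5.6 kcal/mol. In electronic energy in the gas phase, the change from B3LYP-D3(BJ)/def2-SVP to ωB97X-D/def2-TZVP//B3LYP-D3(BJ)/def2-SVP raises the barrier, counted from the separated molecules, by 5.2 kcal/mol. In electronic energy in the gas phase, the change from B3LYP-D3(BJ)/def2-SVP to ωB97M-V/def2-TZVP//B3LYP-D3(BJ)/def2-SVP raises the barrier, counted from the separated molecules, by 5.3 kcal/mol.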